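The bonds of this step change in one ring, and that ring stands in the reactant of the reaction as drawn: `N#CC[C@H:7]1[CH:3]=[CH:5][CH2:1][S@:6](=O)[O:4]1>>N#CC/[CH:7]=[CH:3]\[CH:5]=[CH2:1].O=[S:6]=[O:4]`.

As drawn, from left to right, this step is a retro-hetero-Diels-Alder loss of sulfur dioxide from a sultine to a diene.

What is the ring made of? Read round from C7, it runs through C3, C5, C1, S6 and O4 and closes back on C7: four carbons, one sulfur and one oxygen, six atoms as drawn.

What sits at these atoms? C7 bears one hydrogen and a cyanomethyl group, a methylene link to the cyano group. C3 and C5 each bear one hydrogen and share the ring double bond. C1 is a methylene group between C5 and S6. S6 bears a doubly bonded oxygen outside the ring. C7 and S6 are both stereocentres as drawn.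

Which ring bonds break? Two of them: C1-S6 and C7-O4. The ring opens, and S6 leaves with both its oxygens as one small molecule.

What is new in the products? In the open-chain diene, C1-C5 rises to a double bond, which makes C1 a terminal methylene. C3-C7 rises to a double bond too, with the cyanomethyl group on C7 drawn cis to C5, and C5-C3 drops to a single bond. In sulfur dioxide, O4-S6 rises to a double bond.

One level throughout, B3LYP-D3(BJ)/def2-SVP, geometries and harmonic frequencies included; 298.15 K, an ideal gas at 1 atm; in this class one molecule passes through the saddle point; each barrier is taken from the reactant at its lowest located minimum. The path computed for this step runs through the endo saddle point.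

A free energy of activation holds more than the electronic barrier: the changes in zero-point energy and thermal enthalpy, and the entropy change times minus the temperature.

In free energy the barrier of this step reads 24.6 kcal/mol, in electronic energy 26.3 kcal/mol: they differ by the correction, -1.7 kcal/mol.

One molecule keeps its translation and nearly all its rotation: the entropy term alone comes to -0.2 kcal/mol.

324 of this class's steps give a median correction of -1.9 kcal/mol; their middle four fifths span -2.3 kcal/mol to -1.2 kcal/mol; the step told here lies inside that range.

With 1.9 kcal/mol taken off, the electronic barrier met the barrier in free energy within 0.7 kcal/mol in at least four of five counted steps; the same serves for a further step of the class.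

The rule's answer for this step is 24.4 kcal/mol, the calculated barrier 24.6 kcal/mol; they part by 0.2 kcal/mol: inside the margin.

How often such an estimate holds was counted on some computed cases of the class; for further cases it may hold less often.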